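Notes to self: one step, forecast first, calculation second.

The forecaster saw the structures, the bonds that change, the level, the medium and what was asked. It saw no number of the calculation: no energy, no distance, no bond order. What it had in front of it was this: `[CH2:6]=[N+:7]=[N-:2].Cc1ccc([C:4]#[C:1]C)cc1>>Cc1ccc([C:4]2=[C:1](C)[N:2]=[N:7][CH2:6]2)cc1`.

The step drawn here, read from left to right, is a 1,3-dipolar cycloaddition of a diazo compound to an alkyne.

Partner A is `[CH2:6]=[N+:7]=[N-:2]`, which bears N2, C6 and N7, and partner B is `C[C:1]#[C:4]c1ccc(C)cc1`, which bears C1 and C4.

Reading the labels off the drawing, C6 is the methylene end of the diazo group, N7 is the middle nitrogen with the formal plus, and N2 is the terminal nitrogen with the formal minus. C4 and C1 are the two carbons of the triple bond. C4 carries the aryl ring and C1 carries a methyl group. C6-C4 and N2-C1 are the two new bonds. The ring that closes holds C6, N7, N2, C1 and C4, five atoms in all. C6-N7 drops to a single bond. In the product C4 and C1 are joined by a double bond, N2 and N7 are joined by a double bond, and C6 is a ring methylene.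

The forecaster pictured long forming bonds at the saddle point. It reasoned that the carbon end of the dipole would be the more reactive end, so the carbon-carbon distance should be the shorter of the two. It expected the nitrogen-carbon distance to be the long one. The forecaster assumed that the step would be strongly exothermic, and that the saddle point should therefore come before the midpoint of the path. The forecaster pictured the triple bond as modestly distorted at that point, with the ring still open. The forecaster concluded that the transition state would be early. The forecaster judged that an unactivated alkyne with an alkyl substituent should have a raised barrier. It reasoned that counting from a weakly bound complex should add a little. It guessed one figure for the barrier and one distance for each forming bond.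

On to the calculation, geometry ahead of energy. How long are the forming bonds at the saddle point? The optimised structure has a C6-C4 distance of 2.25 Å at the transition state. The forecast of 2.25 Å for C6-C4 turned out exactly right, which counts as a hit. The nitrogen end comes with an N2-C1 distance of 2.31 Å. The forecast of 2.50 Å for N2-C1 turned out 0.19 Å too long. For scale, the ring at the other end of the step has a C6-C4 distance of 1.50 Å at the product end of the path and an N2-C1 distance of 1.43 Å.

Distances alone give no progress, so bond orders come next. The bond orders are of Wiberg's kind, in the IAO basis and the charges are IAO charges, at B3LYP-D3(BJ)/def2-SVP. Across the forming pair, the bond order of C6-C4 at the transition state, 0.30, and that of N2-C1, 0.26, are about the same. Within the two partners the saddle point carries C6-N7 with a bond order of 1.33 at the transition state, C4-C1 with a bond order of 2.45 and N7-N2 with a bond order of 2.28. Along the path the bonds change in one stage. Now the progress of each new bond: C6-C4 has made 29% of its change in bond order at the transition state, and N2-C1 has made 23% of its change in bond order. On average the two forming bonds stand at 26% of their change in bond order. The blind forecast that the transition state would be early holds: the saddle point is early.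

Charges, each atom beside itself. The methylene end of partner A has a charge of -0.41 e on C6 at the reactant end of the path and a charge of -0.28 e on C6 at the transition state. Its terminal nitrogen has a charge of -0.16 e on N2 at the reactant end of the path and a charge of -0.11 e on N2 at the transition state. In partner B the aryl-bearing carbon has a charge of -0.08 e on C4 at the reactant end of the path and a charge of -0.09 e on C4 at the transition state. The methyl-bearing carbon has a charge of -0.03 e on C1 at the reactant end of the path and a charge of -0.05 e on C1 at the transition state.

Energies now. What follows is electronic energy at ωB97M-V/def2-TZVP on geometries from B3LYP-D3(BJ)/def2-SVP in the gas phase, with each barrier counted from the complex of the two partners, wherever nothing else is named. The frontier orbitals of partner A are the HOMO of partner A at -6.1 eV at B3LYP-D3(BJ)/def2-SVP and the LUMO of partner A at -1.4 eV at B3LYP-D3(BJ)/def2-SVP. Those of partner B are the HOMO of partner B at -6.0 eV at B3LYP-D3(BJ)/def2-SVP and the LUMO of partner B at -0.8 eV at B3LYP-D3(BJ)/def2-SVP. Across the pair, the gap from the HOMO of partner B to the LUMO of partner A at B3LYP-D3(BJ)/def2-SVP, 4.6 eV, is smaller than the gap from the HOMO of partner A to the LUMO of partner B at B3LYP-D3(BJ)/def2-SVP, 5.4 eV.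

The step as a whole comes with a reaction energy of -51.9 kcal/mol at ωB97M-V/def2-TZVP//B3LYP-D3(BJ)/def2-SVP in the gas phase, in electronic energy, between the minima at the two ends of the path.

Distortion and interaction are the next entry in these notes: the 17.9 kcal/mol of electronic energy to distort partner A, the 11.7 kcal/mol of electronic energy to distort partner B and the electronic interaction energy of -13.1 kcal/mol between them add up to the barrier of 16.5 kcal/mol in electronic energy above the separated molecules at B3LYP-D3(BJ)/def2-SVP in the gas phase.

The main figure of these notes is a barrier of 23.1 kcal/mol at ωB97M-V/def2-TZVP//B3LYP-D3(BJ)/def2-SVP in the gas phase, in electronic energy, above the complex of the two partners. The blind forecast of 20.0 kcal/mol for the barrier in electronic energy above the complex of the two partners at ωB97M-V/def2-TZVP//B3LYP-D3(BJ)/def2-SVP in the gas phase turned out 3.1 kcal/mol too low.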